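`C1CC1[C:1]([CH:2]=[CH2:3])=[CH2:9].O=C[C:8](Cl)=[CH2:4]`

I start with the ring of six atoms in which the bonds change: C1, C2, C3, C8, C4 and C9, closing back on C1. The diene supplies C9, C1, C2 and C3. The partner supplies C8 and C4. Two bonds form: C3-C8 and C9-C4. No bond breaks as drawn. C2-C1 rises to a double bond. C3-C2, C1-C9 and C8-C4 each drop to a single bond. I write one member out in full, the cyclopropyl one: `C1CC1[C:1]([CH:2]=[CH2:3])=[CH2:9].O=C[C:8](Cl)=[CH2:4]>>O=C[C@@:8]1(Cl)[CH2:3][CH:2]=[C:1](C2CC2)[CH2:9][CH2:4]1`.

What differs from member to member? Every member has the same partner, `[CH2:4]=[C:8](Cl)C=O`. Its C8 bears the chlorine and the aldehyde group, and its C4 is a methylene end. That side stays fixed. The change sits on the diene, in the group on C1. C1 takes part in neither new bond. It stands one bond from C9 and two bonds from C3.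

I sort the groups by the atom that joins them to C1. Four join through carbon: cyclopropyl, `C=CC(=C)C1CC1`; trifluoromethyl, `C=CC(=C)C(F)(F)F`; ethyl, `C=CC(=C)CC`; and methyl, `C=CC(=C)C`. Three join through a halogen: fluoro, `C=CC(=C)F`; bromo, `C=CC(=C)Br`; and chloro, `C=CC(=C)Cl`. One joins through sulfur: methylsulfonyl, `C=CC(=C)S(C)(=O)=O`.

That gives me my open questions. How high is each barrier? What else changes along with it? I need the convention before any number: the level is ωB97M-V/def2-TZVP//B3LYP-D3(BJ)/def2-SVP in the gas phase and the energies are given in electronic energy, unless something else is named; a barrier is counted from the separated molecules.

I go through the members in pairs, each member once. The barrier in electronic energy above the separated molecules at ωB97M-V/def2-TZVP//B3LYP-D3(BJ)/def2-SVP in the gas phase for the cyclopropyl member, 12.4 kcal/mol, is lower than that for the fluoro member, 16.2 kcal/mol. I move to the second pair. The barrier in electronic energy above the separated molecules at ωB97M-V/def2-TZVP//B3LYP-D3(BJ)/def2-SVP in the gas phase for the trifluoromethyl member, 15.2 kcal/mol, is higher than that for the methylsulfonyl member, 12.9 kcal/mol. The third pair comes next. The barrier in electronic energy above the separated molecules at ωB97M-V/def2-TZVP//B3LYP-D3(BJ)/def2-SVP in the gas phase for the ethyl member, 14.1 kcal/mol, is lower than that for the bromo member, 15.5 kcal/mol. One pair remains. The barrier in electronic energy above the separated molecules at ωB97M-V/def2-TZVP//B3LYP-D3(BJ)/def2-SVP in the gas phase for the methyl member, 14.6 kcal/mol, and that for the chloro member, 15.5 kcal/mol, are about the same. Over all the members, I note a range of 3.8 kcal/mol between the lowest and the highest value of the barrier in electronic energy above the separated molecules at ωB97M-V/def2-TZVP//B3LYP-D3(BJ)/def2-SVP in the gas phase in the series.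

Now I take one quantity beside the barrier. I choose a distance between two atoms that end up bonded, C3 and C8. The optimised saddle points have C3-C8 measuring 2.76 Å at the transition state of the cyclopropyl member, C3-C8 measuring 2.73 Å at the transition state of the fluoro member and C3-C8 measuring 2.69 Å at the transition state of the trifluoromethyl member. Next come C3-C8 measuring 2.73 Å at the transition state of the methylsulfonyl member, C3-C8 measuring 2.69 Å at the transition state of the ethyl member and C3-C8 measuring 2.74 Å at the transition state of the bromo member. The remaining pair has C3-C8 measuring 2.78 Å at the transition state of the methyl member and C3-C8 measuring 2.76 Å at the transition state of the chloro member.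

Does the C3-C8 distance at the transition state go along with the barrier here?

Among the eight members, in five of the nine pairs that differ in both, the lower barrier in electronic energy above the separated molecules at ωB97M-V/def2-TZVP//B3LYP-D3(BJ)/def2-SVP in the gas phase goes with the longer C3-C8 distance at the transition state, in the other four with the shorter: the two do not go one way together; in eight further pairs the barrier differs though that distance does not.

Now the bond orders. Bond orders are Wiberg bond orders in the IAO basis, at B3LYP-D3(BJ)/def2-SVP. I have two new bonds to compare inside each member. Where on the path does the saddle point stand? The transition state is early in all eight members. Which of the two new bonds has come further? I begin with a carbon-joined group. C3-C8 has covered 14% of the way to its product bond order at the transition state of the cyclopropyl member, and C9-C4 has covered 48% of the way to its product bond order. I turn to a halogen. C3-C8 has covered 16% of the way to its product bond order at the transition state of the bromo member, and C9-C4 has covered 48% of the way to its product bond order. The sulfur-joined group is next. C3-C8 has covered 17% of the way to its product bond order at the transition state of the methylsulfonyl member, and C9-C4 has covered 48% of the way to its product bond order. I finish with one more carbon-joined group. At the transition state of the trifluoromethyl member, C3-C8 is less advanced than C9-C4.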